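`C/[N:7]=[N+:2](\C)[N-:1]C(=O)C(F)(F)F.COC[C:5]#[CH:6]`

Start with what the drawings allow. The three-nitrogen chain `C/[N:7]=[N+:2](\C)[N-:1]C(=O)C(F)(F)F` has a trifluoroacetyl group on N1 and a methyl group on each of N2 and N7, in both reactions. Its partner is an alkyne with a hydrogen on C6 and, on C5, either the methoxymethyl group of `[CH:6]#[C:5]COC` or the isopropyl group of `[CH:6]#[C:5]C(C)C`. Two bonds form: N7-C5 and N1-C6. The product holds a five-membered ring. The one change sits directly on C5, an atom that gains a bond.

What should that change do? The forecaster reasoned that the oxygen of the methoxymethyl group would pull density from C5 and leave C6 poorer in electrons. It expected this polarization to suit the anionic N1 bonding to C6 and N7 bonding to C5, mistaking N7 for the cationic nitrogen, which in the drawing is N2. The forecaster thought the isopropyl group would push density the other way. The forecaster thought the branched isopropyl group would also get in the way of the methyl group on N7 during the approach of C5. The slender methoxymethyl chain should do that to a smaller degree. The forecaster expected the methoxymethyl alkyne to have the lower barrier, and it guessed a figure for the gap.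

Energies are given in electronic energy at ωB97M-V/def2-TZVP//B3LYP-D3(BJ)/def2-SVP in the gas phase, unless something else is named, and a barrier is counted from the separated molecules. On the direction of the change: the blind forecast that the methoxymethyl member would have the lower barrier holds: the barrier in electronic energy above the separated molecules at ωB97M-V/def2-TZVP//B3LYP-D3(BJ)/def2-SVP in the gas phase for the isopropyl member, 12.5 kcal/mol, is higher than that for the methoxymethyl member, 11.1 kcal/mol. The blind forecast of 1.2 kcal/mol for the gap by which the methoxymethyl member would lie below the other, both barriers taken in electronic energy above the separated molecules at ωB97M-V/def2-TZVP//B3LYP-D3(BJ)/def2-SVP in the gas phase, came out 0.2 kcal/mol too small, which counts as a hit. Set side by side, the barrier in electronic energy above the separated molecules at ωB97M-V/def2-TZVP//B3LYP-D3(BJ)/def2-SVP in the gas phase of the isopropyl member lies 1.4 kcal/mol above that of the methoxymethyl member.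

Does that gap leave a mark on the bonds themselves? What has to be known is how far each new bond has come at the transition state. Charges are IAO charges and bond orders are Wiberg bond orders in the IAO basis, at B3LYP-D3(BJ)/def2-SVP. The transition state is early in both members. The group stands on C5. The next bond to ask about is N7-C5, then N1-C6. N1-C6 and N7-C5 are about equally far along at the transition state of the methoxymethyl member, and N7-C5 and N1-C6 are about equally far along at the transition state of the isopropyl member. Across the pair, the two members are about the same in the share of its change in bond order that N7-C5 has made, the share of its change in bond order that N1-C6 has made and the charge on N7, all at the transition state.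

Where, then, do the two members part? The alkyne carbons are the atoms to check. The charge on C5 at the transition state of the methoxymethyl member, -0.06 e, is more negative than that at the transition state of the isopropyl member, -0.03 e. At the terminal carbon, the charge on C6 at the transition state of the isopropyl member, -0.21 e, is more negative than that at the transition state of the methoxymethyl member, -0.17 e. The atom bonding to C6 has its own values: the calculation has -0.24 e on N1 at the transition state of the methoxymethyl member, beside -0.26 e on N1 at the transition state of the isopropyl member.

Where does the step end? The reaction energy in electronic energy between the separate, relaxed molecules of the two sides at ωB97M-V/def2-TZVP//B3LYP-D3(BJ)/def2-SVP in the gas phase for the isopropyl member, -61.8 kcal/mol, is higher than that for the methoxymethyl member, -64.2 kcal/mol. And what do the geometry calculations alone give for the two barriers? The barrier in electronic energy above the separated molecules at B3LYP-D3(BJ)/def2-SVP in the gas phase for the methoxymethyl member, 4.3 kcal/mol, is lower than that for the isopropyl member, 5.8 kcal/mol.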